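A: Read the left side of `CC(C)OC[CH2:2][C:8](=O)[CH:5]=[N+:3]=[N-:6]>>CC(C)OC[CH2:2][CH:5]=[C:8]=O.[N:3]#[N:6]` to begin. C8 is a carbonyl carbon with two neighbours besides its oxygen: the methylene carbon C2 and the diazo carbon C5, which bears one hydrogen and carries N3 and N6. C2 bears a methylene group, and that group bears an oxygen with an isopropyl group.

B: And the right side? Which bonds have to change to get there?

A: C2-C5 forms while C2-C8 breaks, so the methylene carbon moves from C8 to C5. C5-N3 breaks in the same step, and N3 and N6 leave as a molecule of their own. C8-C5 rises to a double bond, and N3-N6 rises to a triple bond.

B: As drawn, from left to right, this step is a Wolff rearrangement. Where do the structures behind the energies come from?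

A: The saddle point and the minima on both sides were optimised at B3LYP-D3(BJ)/def2-SVP. Every other level here is a single point on those structures.

B: Then the questions are open. What does each change of level do to the barrier, how high is the barrier at each level, and what separates the two sides of the reaction?

A: Take the shifts to begin with. What follows is electronic energy at B3LYP-D3(BJ)/def2-SVP in the gas phase wherever nothing else is named, with each barrier counted from the reactant at its lowest located minimum.

B: What happens with the same functional and another basis set?

A: In electronic energy in the gas phase, the change from B3LYP-D3(BJ)/def2-SVP to B3LYP-D3(BJ)/6-31G(d)//B3LYP-D3(BJ)/def2-SVP lowers the barrier, counted from the reactant at its lowest located minimum, by 2.8 kcal/mol.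

B: And with another functional and another basis set at once?

A: In electronic energy in the gas phase, the change from B3LYP-D3(BJ)/def2-SVP to M06-2X/6-311+G(d,p)//B3LYP-D3(BJ)/def2-SVP lowers the barrier, counted from the reactant at its lowest located minimum, by 7.8 kcal/mol.

B: Now the barriers themselves, in that order of levels.

A: Keeping the structures of the saddle point and of the minima on both sides as B3LYP-D3(BJ)/def2-SVP gave them, the barrier in electronic energy above the reactant at its lowest located minimum in the gas phase is 43.5 kcal/mol at B3LYP-D3(BJ)/def2-SVP, 40.8 kcal/mol at B3LYP-D3(BJ)/6-31G(d) and 35.7 kcal/mol at M06-2X/6-311+G(d,p).

B: What about the two sides of the reaction, level by level?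

A: The calculation has a reaction energy in electronic energy between the separate, relaxed molecules of the two sides at B3LYP-D3(BJ)/def2-SVP in the gas phase that comes to -22.9 kcal/mol. Next comes a reaction energy in electronic energy between the separate, relaxed molecules of the two sides at B3LYP-D3(BJ)/6-31G(d)//B3LYP-D3(BJ)/def2-SVP in the gas phase that comes to -23.8 kcal/mol. The third entry is a reaction energy in electronic energy between the separate, relaxed molecules of the two sides at M06-2X/6-311+G(d,p)//B3LYP-D3(BJ)/def2-SVP in the gas phase that comes to -32.4 kcal/mol.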